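Let us stand at the reactant end of the path, where every bond is still as drawn, and write the reaction across the board: `N#Cc1ccc([C:4]#[N+:5][CH2-:1])cc1.CN(C)C(=O)[C:7]#[N:3]>>CN(C)C(=O)[C:7]1=[N:3][CH2:1][N:5]=[C:4]1c1ccc(C#N)cc1`. As drawn, from left to right, this step is a 1,3-dipolar cycloaddition of a nitrile ylide to a cyano group.

We take the left side atom by atom. In `N#Cc1ccc([C:4]#[N+:5][CH2-:1])cc1` the methylene carbon C1 carries a formal negative charge and is bonded to N5, which carries a formal positive charge. N5 is joined by a triple bond to C4, and C4 is bonded to a benzene ring. Across that ring, in the para position, stands a second cyano group, which carries no label. The other molecule, `CN(C)C(=O)[C:7]#[N:3]`, has a dimethylamide group on C7, and C7 is joined by a triple bond to N3.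

Now we read the right side, `CN(C)C(=O)[C:7]1=[N:3][CH2:1][N:5]=[C:4]1c1ccc(C#N)cc1`. Two new bonds are marked: C4-C7 forms and C1-N3 forms. Going around the new ring, we pass from C7 to N3, on to C1, on to N5, on to C4 and back to C7. The drawn product holds a five-membered ring. The benzene ring with its cyano group is bonded to C4, and the dimethylamide group stays on C7. C7-N3 and C4-N5, triple on the left, are drawn double on the right. The formal charges of the left side are gone on the right.

A word on our conventions: unless the sentence names something else, read every energy as electronic energy at B3LYP-D3(BJ)/def2-SVP in the gas phase and every barrier as measured from the complex of the two partners. In the same way, by bond order is meant the Wiberg bond order in the IAO basis, by charge the IAO charge. The path runs in one stage.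

Let us put our eyes on C4-C7 and C1-N3, the two bonds to be made. In the calculation, once 4% of the stretch of the path in which the bonds change lies behind, the electronic energy at B3LYP-D3(BJ)/def2-SVP in the gas phase has come to 3.5 kcal/mol above the complex of the two partners; C4-C7 measures 2.59 Å (bond order 0.07), C1-N3 measures 2.77 Å (0.06).

Where does the transition state lie? The transition state comes at 38% of the stretch of the path in which the bonds change.

How high does it stand? The calculation gives a barrier of 7.9 kcal/mol at B3LYP-D3(BJ)/def2-SVP in the gas phase, in electronic energy, above the complex of the two partners, and beside it stands a barrier of 9.5 kcal/mol at ωB97M-V/def2-TZVP//B3LYP-D3(BJ)/def2-SVP in the gas phase, in electronic energy, above the complex of the two partners.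

How far have the bond changes come at that point? Judged by how far the bond changes have come at the transition state, 24% on average (under 40% early, over 60% late), the transition state is early; the per cent of the stretch says where it lies on the way, which is another measure.

We look again at C4-C7 and C1-N3, along the computed path: once 100% of the stretch of the path in which the bonds change lies behind, the electronic energy at B3LYP-D3(BJ)/def2-SVP in the gas phase has come to 44.8 kcal/mol below the complex of the two partners; C4-C7 measures 1.57 Å (bond order 0.97), C1-N3 measures 1.53 Å (0.97). The point at 100% of that stretch is not the path's end: its energy stands 9.6 kcal/mol above the minimum at the product end of the path. The calculation gives a -54.4 kcal/mol reaction energy at B3LYP-D3(BJ)/def2-SVP in the gas phase, in electronic energy, between the minima at the two ends of the path.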